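What exactly changes in this step, and how far can I carry its numbers over to a further step of the same kind?

Start with the drawing, and with what sits on the reacting atoms: `O=[C:5]1[O:4][CH2:3][CH:8]=[CH:2][C@@H:1]1c1ccoc1>>O=[C:5]=[O:4].c1cc(/[CH:1]=[CH:2]\[CH:8]=[CH2:3])co1`.

As drawn, from left to right, this step is a retro-hetero-Diels-Alder loss of carbon dioxide from a 3,6-dihydro-2-pyranone to a diene.

Take the left side first. The reactant is a six-membered ring of C1, C2, C8, C3, O4 and C5. C1 carries one hydrogen and a furan ring, and it is the one stereocentre drawn. C5 is the carbonyl carbon of the ring's ester group, bonded to C1 and to the ring oxygen O4. C3 is a methylene group between O4 and C8, while C2 and C8 each carry one hydrogen and share the ring's double bond.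

The right side holds two separate molecules. One is carbon dioxide, built from C5, O4 and the carbonyl oxygen. The other is an open-chain diene with the furan ring on C1 and a methylene end at C3; its C1-C2 double bond is drawn Z, with the furan ring and C8 on the same side.

Two bonds break: C1-C5, which parts the carbonyl carbon from the furan-bearing carbon, and C3-O4, which parts the methylene group from the ring oxygen. C1-C2 rises to a double bond, and so does C8-C3. C2-C8 drops to a single bond. O4-C5 rises to a double bond.

The comparison is of electronic energies in the gas phase; only the level of the energy changes: the geometries are those of B3LYP-D3(BJ)/def2-SVP; a reaction energy is the difference between the separate, relaxed molecules of the two sides.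

For this step the calculation gives a reaction energy of -2.7 kcal/mol at B3LYP-D3(BJ)/def2-SVP and of -9.1 kcal/mol at B3LYP-D3(BJ)/def2-TZVP: the reaction energy shifts by -6.4 kcal/mol.

Among the 492 steps counted for this class, the median shift is -6.4 kcal/mol and eight of ten fall between -7.1 kcal/mol and -5.9 kcal/mol; this step, one of those counted, lies inside that span.

For a further step of this class, take 6.4 kcal/mol off the value at B3LYP-D3(BJ)/def2-SVP, and the result estimates its reaction energy at B3LYP-D3(BJ)/def2-TZVP, give or take 0.7 kcal/mol (how far the span above reaches from its median); such a margin covers the move from one level to the other and says nothing of the error left at the second.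

Worked on this step, -2.7 kcal/mol less 6.4 kcal/mol makes -9.1 kcal/mol: the value at B3LYP-D3(BJ)/def2-TZVP, to the tenth.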